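Bonds to track in `FC[C:1](=[O+:9][O-:8])[CH2:2]F>>FC/[C:1]([O:9][OH:8])=[CH:2]\F`: H2-O8 forms and H2-C2 breaks. The step drawn here, read from left to right, is a 1,4-shift of a hydrogen from the syn alkyl group of a carbonyl oxide to its end oxygen. The reactant is a carbonyl oxide: C1 is double-bonded to O9, O9 carries the formal positive charge, and the end oxygen O8 carries the formal negative charge. C1 also bears two fluoromethyl groups. One of them is the reacting one: its carbon C2 holds a fluorine, H2 and a second hydrogen. H2 is the atom that shifts, from C2 over to O8. C2-C1 rises to a double bond, and C1-O9 drops to a single bond. What is new in the product is a hydroperoxy group on C1, with the former H2 on O8, and a carbon-carbon double bond that leaves C2 bearing a fluorine and one hydrogen; the formal charges are gone. Barriers from the reactant at its lowest located minimum, in electronic energy, in the gas phase, on geometries optimised at B3LYP-D3(BJ)/def2-SVP. The barrier of this step: 16.7 kcal/mol at B3LYP-D3(BJ)/def2-SVP; 16.8 kcal/mol at ωB97M-V/def2-TZVP; the move, +0.1 kcal/mol. The moves of 63 steps computed alike in its class have the median 0.0 kcal/mol; between -0.9 kcal/mol and +0.8 kcal/mol fall eight of ten moves: this step lies inside that span. A small median move, 0.0 kcal/mol: the allowance is what to mind; the ωB97M-V/def2-TZVP barrier of a next step computed alike is estimated from its B3LYP-D3(BJ)/def2-SVP barrier by adding the class's median, and 0.9 kcal/mol is the allowance: in the class itself that held for eight of ten or more of the steps. By themselves this step's two barriers differ by 0.1 kcal/mol; with the median added the sum reads 16.7 kcal/mol and misses by 0.1 kcal/mol: within the allowance. The 63 steps counted include this step.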